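In `CO[C:5](=[O:2])[N-:3][N+:7]#[C:8]C(F)(F)F>>CO[c:5]1[o:2][c:8](C(F)(F)F)[n:7][n:3]1`, C5 carries a methoxy group, a double bond to the carbonyl oxygen O2 and a single bond to N3, while C8 carries a trifluoromethyl group. As drawn, from left to right, this step is a ring closure of an N-acyl nitrile imine to a 1,3,4-oxadiazole. The ring closes through the carbonyl oxygen of the alkoxycarbonyl group on nitrogen, not through that group's alkoxy oxygen. The reactant is an open chain running O2, C5, N3, N7, C8, in which N3 bears a formal negative charge, N7 bears a formal positive charge, and N7 is triply bonded to C8. In this chain C8 has two neighbours, N7 and the carbon of the trifluoromethyl group, and no bond to any oxygen. The new bond is C8-O2, which closes a five-membered ring of O2, C5, N3, N7 and C8. C5-O2 drops to a single bond. N3-C5 rises to a double bond. C8-N7 drops to a double bond. The product bears no formal charges. One level serves throughout, B3LYP-D3(BJ)/def2-SVP, and the energies are electronic; nothing was optimised in a solvent model: the gas-phase geometries are kept, and the energy in such a model is computed on them as they are; barriers are heights above the reactant at its lowest located minimum. This step's barrier is 13.5 kcal/mol in the gas phase and 13.7 kcal/mol in a conductor-like polarizable continuum model of toluene, a shift of +0.2 kcal/mol with the change of medium. With 134 steps of this class counted, a median shift of +0.8 kcal/mol is found, and a span of +0.3 kcal/mol to +1.0 kcal/mol for eight of ten; this step belongs to those counted and lies below that span. If a further step of this class is in question, the barrier in the gas phase plus 0.8 kcal/mol serves as the estimate of the one in the conductor-like model of toluene; that estimate has a margin of 0.5 kcal/mol, the farthest that the span runs from its median; the margin speaks of the shift alone and leaves open whether the continuum model is right; at 0.5 kcal/mol the margin is over half of the median's 0.8 kcal/mol: the rule says which way the barrier shifts rather than how far. With this step's own numbers the rule reads 13.5 kcal/mol plus 0.8 kcal/mol, or 14.3 kcal/mol, and the calculation in the conductor-like model of toluene has 13.7 kcal/mol; the gap, 0.6 kcal/mol, lies outside the margin; without the 0.8 kcal/mol of the rule the gap is 0.2 kcal/mol, the smaller of the two: here the 0.8 kcal/mol takes the estimate further off.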